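`O=[C:3]1[CH2:4][CH:5]=[CH:1][C@H:6](c2ccc(C(F)(F)F)cc2)[O:7]1>>O=[C:3]=[O:7].FC(F)(F)c1ccc(/[CH:6]=[CH:1]\[CH:5]=[CH2:4])cc1`

`O=[C:3]1[CH2:4][CH:5]=[CH:1][C@@H:6](c2c(F)c(F)c(F)c(F)c2F)[O:7]1>>O=[C:3]=[O:7].Fc1c(F)c(F)c(/[CH:6]=[CH:1]\[CH:5]=[CH2:4])c(F)c1F`

Taken from left to right as drawn, the one reaction is a retro-hetero-Diels-Alder loss of carbon dioxide from a 3,6-dihydro-2-pyranone to a diene and so is the other.

Only the ring on C6 changes between the two structures: the 4-(trifluoromethyl)phenyl member carries a phenyl ring with a trifluoromethyl group opposite the point of attachment, and the pentafluorophenyl member carries a phenyl ring with fluorine on all five free positions. In each member the left-hand side is one molecule, a six-membered ring closed through O7, C3, C4, C5, C1 and C6. C3 is the carbonyl carbon and bears an oxygen outside the ring, O7 is the ring oxygen joined to C3 and C6, C4 is a methylene carbon, and C5 and C1 share the ring's double bond. The right-hand side is two molecules: carbon dioxide, made of C3, O7 and the carbonyl oxygen, and an open-chain diene running C4, C5, C1, C6. The same bonds change in both members. C4-C3 breaks and C6-O7 breaks. O7-C3 rises to a double bond, within the carbon dioxide. C4-C5 rises to a double bond, C1-C6 rises to a double bond, and C5-C1 drops to a single bond. The changed group sits directly on C6, an atom whose bonds change, on both sides: on the left-hand side C6 also holds O7, and on the right-hand side C6 is one end of the diene, double-bonded to C1. The carbon dioxide carries no part of the group.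

The four numbers rest on the structures optimised at B3LYP-D3(BJ)/def2-SVP; only the level changes; the reaction energies stay electronic and in the gas phase; both reaction energies are defined alike: the difference between the separate, relaxed molecules of the two sides, with the left-hand side subtracted; two reaction energies within 1.0 kcal/mol of each other are too close to call; otherwise the more negative one is named as the lower.

The 4-(trifluoromethyl)phenyl member's reaction energy at B3LYP/def2-SVP amounts to -6.8 kcal/mol, the pentafluorophenyl member's to -5.7 kcal/mol: a difference of 1.1 kcal/mol, and the 4-(trifluoromethyl)phenyl member lies lower.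

At B3LYP-D3(BJ)/def2-SVP the 4-(trifluoromethyl)phenyl member shows a reaction energy of -1.1 kcal/mol, the pentafluorophenyl member one of -0.3 kcal/mol; neither is named as the lower, since 0.8 kcal/mol is too close to call.

On paper, the pentafluorophenyl member's reaction forwards and the 4-(trifluoromethyl)phenyl member's backwards add up to an exchange, whose energy is the pentafluorophenyl member's reaction energy less the 4-(trifluoromethyl)phenyl member's.

On going from B3LYP/def2-SVP to B3LYP-D3(BJ)/def2-SVP the reaction energy of the 4-(trifluoromethyl)phenyl member shifts by +5.7 kcal/mol, the one of the pentafluorophenyl member by +5.4 kcal/mol; the difference reads +1.1 kcal/mol at B3LYP/def2-SVP and +0.8 kcal/mol at B3LYP-D3(BJ)/def2-SVP and so changes by 0.3 kcal/mol.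

From 306 reactions of this class 387 pairs were formed and counted: a reaction energy shifts by 4.5 kcal/mol in the median, a difference by 0.4 kcal/mol (sizes only); eight in ten differences change by 0.9 kcal/mol at most; 276 pairs can be ranked at B3LYP/def2-SVP, and at B3LYP-D3(BJ)/def2-SVP the ranking is unchanged in 258, reversed in none and lost, as too close, in 18; this pair was itself counted.

If a further pair from the class is to be judged, take the difference as it stands at B3LYP/def2-SVP and use that value at B3LYP-D3(BJ)/def2-SVP: eight pairs out of ten stay within 0.9 kcal/mol; the ranking is kept in 258 of 276 ranked pairs; for a single reaction energy the median shift is 4.5 kcal/mol, two times the difference's 0.4 kcal/mol or more; the accuracy of either level is not what these counts test.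

This pair: a change of 0.3 kcal/mol in the difference, within the 0.9 kcal/mol that covers eight pairs in ten; and a ranking is possible at B3LYP/def2-SVP (the 4-(trifluoromethyl)phenyl member lower) but not at B3LYP-D3(BJ)/def2-SVP.

How often such an estimate holds was counted on some computed cases of the class; for further cases it may hold less often.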